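What do the two molecules of the step `C[C:10](=[O:7])[C:8](C1CCC1)=[C:2]=[O:3].[CH:9]#[CH:1]>>C[c:10]1[o:7][cH:9][cH:1][c:2](=[O:3])[c:8]1C1CCC1` become, which bonds between the labelled atoms are new, and what does this step teach about a further step of its class?

In `C[C:10](=[O:7])[C:8](C1CCC1)=[C:2]=[O:3]`, C8 carries a cyclobutyl ring and stands between two carbons: C10, the carbonyl carbon of an acetyl group with its oxygen O7, and C2, the ketene carbon double-bonded to both C8 and O3. The other molecule, `[CH:9]#[CH:1]`, is a bare alkyne: C9 and C1 each carry one hydrogen and nothing else. As drawn, from left to right, this step is a [4+2] cycloaddition of an alpha-oxoketene with an alkyne to a 4H-pyran-4-one.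

The product `C[c:10]1[o:7][cH:9][cH:1][c:2](=[O:3])[c:8]1C1CCC1` is one six-membered ring holding one oxygen atom. Two bonds form: O7-C9 joins the carbonyl oxygen to one alkyne carbon, and C2-C1 joins the ketene carbon to the other. No connection between atoms is gone on the product side; among the old bonds, what changes is the order. C10-C8 rises to a double bond, O7-C10 drops to a single bond, and C8-C2 drops to a single bond. C9-C1, a triple bond in the alkyne, is a double bond in the ring. There, O7 stands between C10 and C9, and C2, now a ketone carbon bearing O3, stands between C1 and C8.

All energies are electronic energies in the gas phase; each reaction energy is taken between the separate, relaxed molecules of the two sides; only the level of the energy changes: the geometries are those of B3LYP-D3(BJ)/def2-SVP. For this step the calculation gives a reaction energy of -59.8 kcal/mol at B3LYP/def2-SVP and of -65.0 kcal/mol at B3LYP-D3(BJ)/def2-SVP: a shift of -5.2 kcal/mol. In this class, with 277 steps counted, shifts run from -7.2 kcal/mol to -4.8 kcal/mol in eight cases of ten, with a median of -6.0 kcal/mol; among those counted, this step lies inside that span. Given a further step of the class, the estimate of the reaction energy at B3LYP-D3(BJ)/def2-SVP is the value at B3LYP/def2-SVP less 6.0 kcal/mol, allowing 1.2 kcal/mol, that span's farthest reach from its median; such a margin covers the move from one level to the other and says nothing of the error left at the second. For this step the rule yields -59.8 kcal/mol less 6.0 kcal/mol, that is -65.8 kcal/mol; at B3LYP-D3(BJ)/def2-SVP the calculation gives -65.0 kcal/mol, a gap of 0.8 kcal/mol, inside the margin.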